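Fluoro member: `CO[C:7]1=[C:8](F)[CH2:4][C:1](=O)[O:3][CH2:9]1>>CO[C:7]([C:8](F)=[CH2:4])=[CH2:9].O=[C:1]=[O:3]`

Acetoxy member: `CO[C:7]1=[C:8](OC(C)=O)[CH2:4][C:1](=O)[O:3][CH2:9]1>>CO[C:7]([C:8](OC(C)=O)=[CH2:4])=[CH2:9].O=[C:1]=[O:3]`

Read from left to right, both reactions drawn here are of one class: each is a retro-hetero-Diels-Alder loss of carbon dioxide from a 3,6-dihydro-2-pyranone to a diene.

One swap separates the two drawings: C8 carries a fluorine atom in the fluoro member and an acetoxy group, attached through its single-bonded oxygen, in the acetoxy member. Everything else in the drawings is shared, so these notes cover both at once. Each reactant is a six-membered cyclic ester with one double bond in the ring. Going round it: C1 is the carbonyl carbon, O3 the ring oxygen, C4 and C9 the two methylene carbons, and C7 carries a methoxy group and shares the ring double bond with C8. Two bonds break: C4-C1 breaks and C9-O3 breaks. No new bond joins atoms that were apart. The rest is bond order as drawn: C8-C7 drops to a single bond, C4-C8 rises to a double bond, C7-C9 rises to a double bond, and O3-C1 rises to a double bond. Where the swapped group sits: on C8, which keeps its three neighbours and is bonded directly to C4, one end of the breaking C4-C1 bond. Products: carbon dioxide, made of C1, O3 and the carbonyl oxygen, and an open-chain diene with double bonds at C4-C8 and C7-C9, the methoxy group on C7 and the swapped group on C8.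

The zero of both barriers is the reactant at its lowest located minimum; no lower barrier is named where the two lie within 1.0 kcal/mol; the barriers are given in electronic energy, in the gas phase; the geometries come from B3LYP-D3(BJ)/def2-SVP for both levels.

At B3LYP-D3(BJ)/def2-SVP one finds a barrier of 39.8 kcal/mol for the fluoro member and of 40.1 kcal/mol for the acetoxy member; with 0.3 kcal/mol between the two, the barriers are too close to call.

At B3LYP-D3(BJ)/def2-TZVP the calculation gives 36.1 kcal/mol for the fluoro member and 37.9 kcal/mol for the acetoxy member; the gap is 1.8 kcal/mol, and the lower barrier is the fluoro member's.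

With the change of level the fluoro member's barrier moves by -3.7 kcal/mol and the acetoxy member's by -2.2 kcal/mol; the gap between the two, counted as the acetoxy member's barrier less the fluoro member's, changes from +0.3 kcal/mol to +1.8 kcal/mol, by 1.5 kcal/mol.

Over 387 counted pairs, made of 306 reactions of this class, a single barrier moves by a median of 3.0 kcal/mol, the gap of a pair by a median of 0.4 kcal/mol, signs left aside; eight of ten gaps stay within 0.8 kcal/mol; among the 267 pairs with a called gap at B3LYP-D3(BJ)/def2-SVP the order is the same at B3LYP-D3(BJ)/def2-TZVP for 244, the other way round for none and too close to call for 23; the count takes in this pair too.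

With a further pair of the class in view, the gap at B3LYP-D3(BJ)/def2-TZVP is usually found within 0.8 kcal/mol of the gap at B3LYP-D3(BJ)/def2-SVP; a barrier by itself moves by 3.0 kcal/mol in the median, at least twice as far as a gap (0.4 kcal/mol); these numbers are on the change of level alone, not on how true either level is.

With 1.5 kcal/mol, the move of this pair's gap lies beyond the allowance of 0.8 kcal/mol; the order of the two is too close to call at B3LYP-D3(BJ)/def2-SVP and called at B3LYP-D3(BJ)/def2-TZVP, with the fluoro member the lower.

How often such an estimate holds was counted on some computed cases of the class; for further cases it may hold less often.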